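Take the reaction `CC(=O)c1cccc([C:1]#[N+:4][S-:2])c1.CO[CH:3]=[CH2:6]>>CO[C@H:3]1[S:2][N:4]=[C:1](c2cccc(C(C)=O)c2)[CH2:6]1` and list, by their labels, the bonds it has to make and break. Two bonds form: C1-C6 and S2-C3. What breaks? No atom leaves either partner, and two bonds each give up one order: C1-N4 drops from a triple to a double bond, and C6-C3 drops to a single bond.

Now walk through the partners as you would at the board. On the left you have an aryl ring with two groups in a meta relationship, an acetyl group and a chain of three atoms, C1, N4 and S2. C1 is triply bonded to N4, and N4 is singly bonded to S2. The drawing puts a formal plus on N4 and a formal minus on S2. The second partner is a small alkene, with a methoxy group on C3 and a methylene end at C6.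

Which end meets which? Read it off the product: C6 is joined to C1, and C3 is joined to S2. Count around the new ring and you pass C3, S2, N4, C1 and C6, five atoms in all. Where have the formal charges gone? The product is drawn with none. C1 still carries the aryl ring, and it now has a double bond to N4 and a single bond to C6. C3 carries its methoxy group, its hydrogen, S2 and C6, and it is drawn as a stereocentre. No hydrogen changes its place.

How high is the pass on this route?

Each number in a solvent rests on single points at the gas-phase geometries, in electronic energy at B3LYP-D3(BJ)/def2-SVP, and is set against the gas phase; the barrier is counted from the complex of the two partners; up to 0.5 kcal/mol counts as about the same. Keep C1, C6, S2 and C3 in view, the four atoms that gain a new bond. For this step the calculation finds a barrier of 11.2 kcal/mol in the gas phase. With the conductor-like model, acetonitrile lowers the barrier by 0.4 kcal/mol; toluene lowers it by 0.2 kcal/mol: both count as about the same as in the gas phase. With SMD, acetonitrile lowers the barrier by 0.5 kcal/mol; toluene lowers it by 0.2 kcal/mol: both count as about the same as in the gas phase. Which of the two continuum models is used, the conductor-like one or SMD, moves the barrier by no more than 0.5 kcal/mol for either solvent. The acetyl group stands unchanged on the aryl ring on both sides of the arrow. The charges are IAO charges. The labelled atoms are C1, the carbon bearing the aryl ring; N4 and S2, the nitrogen and sulfur of the chain; C3, the carbon bearing the methoxy group; and C6, the methylene end: at them C1-C6 and S2-C3 form, C1-N4 drops to a double bond and C6-C3 drops to a single bond. Signs aside, the labelled atoms bear about as much charge at the transition state as at the reactant end of the path. Of every 100 steps computed alike whose labelled atoms bear about as much charge, signs aside, at the transition state, acetonitrile in the conductor-like model lowers the barrier in 46, leaves it about the same in 36 and raises it in 18: this step is one of the 36 with about the same barrier; in SMD acetonitrile leaves this step's barrier about the same.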